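`C[C:8](=[O:7])[CH:2]=[C:5]=[O:3].C[C:6](c1cccc(Cl)c1)=[O:9]`

On the ketene side, C5 carries O3 and sits next to C2, and C2 is bonded to C8, which holds a methyl group and O7. On the ketone side, C6 holds a methyl group, a phenyl ring with a chlorine in the meta position, and O9. Drawn out: `C[C:8](=[O:7])[CH:2]=[C:5]=[O:3].C[C:6](c1cccc(Cl)c1)=[O:9]>>C[C:8]1=[CH:2][C:5](=[O:3])[O:9][C@:6](C)(c2cccc(Cl)c2)[O:7]1`. Reading across, C5-O9 and O7-C6 are the two new bonds. C6-O9, C2-C5 and O7-C8 each drop to a single bond, and C8-C2 rises to a double bond. The drawn product holds a six-membered ring.

The step drawn here, read from left to right, is a [4+2] cycloaddition of an alpha-oxoketene with a carbonyl compound to a 1,3-dioxin-4-one.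

Before any numbers, the forecast. The forecaster reasoned that C5 would be strongly electrophilic and that the in-plane lone pair of O9 could reach it while O7 added to C6. It reasoned that this planar approach should keep the barrier in check. The forecaster thought the aryl ketone would be a poor partner because conjugation with the ring should stabilise C6. It expected a barrier above that of a simple aldehyde. For the reaction energy, the forecaster reasoned that trading two pi bonds for two sigma bonds and relieving the cumulene would pay. It expected the lost conjugation at C6 and the ring formation to pull the other way. The step should then be downhill in electronic energy, though not dramatically.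

Now the calculation. Energies are given in electronic energy at ωB97M-V/def2-TZVP//B3LYP-D3(BJ)/def2-SVP in the gas phase, unless something else is named, and a barrier is counted from the separated molecules. The saddle point stands at a barrier in electronic energy above the separated molecules at ωB97M-V/def2-TZVP//B3LYP-D3(BJ)/def2-SVP in the gas phase that comes to 3.7 kcal/mol. On that climb, the blind forecast of 17.0 kcal/mol for the barrier in electronic energy above the separated molecules at ωB97M-V/def2-TZVP//B3LYP-D3(BJ)/def2-SVP in the gas phase was 13.3 kcal/mol too high.

Next, the kinds of energy, one rung at a time. The first rung is a barrier in electronic energy with zero-point energy above the separated molecules at ωB97M-V/def2-TZVP//B3LYP-D3(BJ)/def2-SVP in the gas phase that comes to 5.0 kcal/mol. Then comes a barrier in enthalpy above the separated molecules at ωB97M-V/def2-TZVP//B3LYP-D3(BJ)/def2-SVP in the gas phase that comes to 4.5 kcal/mol. Going from electronic energy to enthalpy at B3LYP-D3(BJ)/def2-SVP in the gas phase moves the barrier, counted from the separated molecules, by 0.8 kcal/mol, which counts as about the same.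

The free energy of activation is the free-energy gap between the saddle point and the starting molecules, the quantity a rate constant is read from. The opening entry here is a barrier in free energy (harmonic, 1 atm) above the separated molecules at ωB97M-V/def2-TZVP//B3LYP-D3(BJ)/def2-SVP in the gas phase that comes to 17.9 kcal/mol. Going from electronic energy to free energy (harmonic, 1 atm) at B3LYP-D3(BJ)/def2-SVP in the gas phase raises the barrier, counted from the separated molecules, by 14.1 kcal/mol. The treatment of low modes brings a barrier in free energy (low modes after Grimme, 1 atm) above the separated molecules at ωB97M-V/def2-TZVP//B3LYP-D3(BJ)/def2-SVP in the gas phase that comes to 19.0 kcal/mol. With the standard state switched, the harmonic route stands at a barrier in free energy (harmonic, 1 M) above the separated molecules at ωB97M-V/def2-TZVP//B3LYP-D3(BJ)/def2-SVP in the gas phase that comes to 16.0 kcal/mol. Keeping that standard state, the low-mode route has a barrier in free energy (low modes after Grimme, 1 M) above the separated molecules at ωB97M-V/def2-TZVP//B3LYP-D3(BJ)/def2-SVP in the gas phase that comes to 17.1 kcal/mol.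

Last, where the step leads. The path ends on a -21.1 kcal/mol reaction energy in electronic energy between the minima at the two ends of the path at ωB97M-V/def2-TZVP//B3LYP-D3(BJ)/def2-SVP in the gas phase. The geometry level has a -18.4 kcal/mol reaction energy in electronic energy between the minima at the two ends of the path at B3LYP-D3(BJ)/def2-SVP in the gas phase. The relaxed molecules show a -28.9 kcal/mol reaction energy in electronic energy between the separate, relaxed molecules of the two sides at ωB97M-V/def2-TZVP//B3LYP-D3(BJ)/def2-SVP in the gas phase. For the overall energy, the blind forecast of -16.0 kcal/mol for the reaction energy in electronic energy between the separate, relaxed molecules of the two sides at ωB97M-V/def2-TZVP//B3LYP-D3(BJ)/def2-SVP in the gas phase was 12.9 kcal/mol too high.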